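How do these two molecules react, and how high is the climb?

Let us start with the structures as drawn: `[H]/N=[CH:2]\C.C=[C:4](C)[O:8]C>>[H]/N=[C:2](\C)[O:8]C.C=[CH:4]C`. In the first molecule, C2 carries H2 and a methyl group, and it is double-bonded to a nitrogen that bears a hydrogen. In the other molecule, C4 carries O8 and a methyl group, and it is double-bonded to a methylene end. O8 bears a methyl group of its own. Comparing the two sides, you can see that two bonds must break, C2-H2 and C4-O8, and two must form, C4-H2 and O8-C2. So H2 and O8 swap places between C2 and C4, and both double bonds stay where they are drawn. The reacting atoms C2, H2, C4 and O8 form a ring of four atoms at the transition state.

What could one foresee from that alone? The forecaster reasoned that the nitrogen would make C2 willing to take an oxygen. It expected a hydrogen arriving at C4 to be unwelcome until C4-O8 would loosen. It judged that no strong push-pull help would ease such a forced four-centre shift. From that it guessed a figure for the barrier. The forecaster expected C2-H2 to change before C4-O8, because a light hydrogen should flex easily. It reasoned that a carbon-oxygen bond and a carbon-hydrogen bond would be exchanged for equivalents, so the transition state should be central. It expected a single stage with no intermediate on the way.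

Now to the calculation. One convention comes with it: energies are given in electronic energy at B3LYP-D3(BJ)/def2-SVP in the gas phase, unless something else is named, and a barrier is counted from the complex of the two partners. By bond order is meant the Wiberg bond order in the IAO basis. Look at the pairs O8-C2 and C4-H2: at 1% of the stretch of the path in which the bonds change the electronic energy at B3LYP-D3(BJ)/def2-SVP in the gas phase is 24.7 kcal/mol above the complex of the two partners, with C4-H2 at 2.08 Å (bond order 0.01), O8-C2 at 2.04 Å (0.13), C2-H2 at 1.10 Å (0.90), C4-O8 at 1.39 Å (0.97).

Where does the transition state lie? The transition state lies at 54% of the stretch of the path in which the bonds change. As for that position, the blind forecast that the transition state would be central holds: the four forming and breaking bonds have made 52% of their change in bond order at the transition state, on average: by that measure (under 40% early, over 60% late) it is central; where it lies on the way, in per cent of the stretch, is another measure.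

How high is the climb to it? The calculation finds a barrier of 92.7 kcal/mol in electronic energy above the complex of the two partners at ωB97M-V/def2-TZVP//B3LYP-D3(BJ)/def2-SVP in the gas phase. The path itself carries a barrier of 87.5 kcal/mol in electronic energy above the complex of the two partners at B3LYP-D3(BJ)/def2-SVP in the gas phase. The blind forecast of 45.0 kcal/mol for the barrier in electronic energy above the complex of the two partners at B3LYP-D3(BJ)/def2-SVP in the gas phase came out 42.5 kcal/mol too low.

And do the bonds change together or one after the other? The blind forecast that the path would run in one stage holds: along the path the bonds change in one stage. Look at the two breaking bonds: C2-H2 reaches half of its change at 50% of the stretch of the path in which the bonds change, and C4-O8 reaches half of its change at 62% of that stretch. The blind forecast that C2-H2 would change before C4-O8 along the path has the numbers leaning in its favour: they put C2-H2 ahead, though not by enough on every measure for a firm call.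

Go on along the path to the pairs C2-H2 and C4-O8: at 99% of the stretch of the path in which the bonds change the electronic energy at B3LYP-D3(BJ)/def2-SVP in the gas phase is 29.4 kcal/mol above the complex of the two partners, with C4-H2 at 1.09 Å (bond order 0.92), O8-C2 at 1.38 Å (0.99), C2-H2 at 2.04 Å (0.01), C4-O8 at 2.02 Å (0.09). At 99% of that stretch the path is not yet at its end: the energy there lies 41.3 kcal/mol above the minimum at the product end of the path. The whole step has a reaction energy of -11.9 kcal/mol in electronic energy between the minima at the two ends of the path at B3LYP-D3(BJ)/def2-SVP in the gas phase.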